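We start at the reactant end of the path, with the open chain on the board and the whole change written out: `O=[N+]([O-])[C:1](/[CH:5]=[CH:3]/CCCC[CH:7]=[CH2:2])=[CH2:6]>>O=[N+]([O-])[C:1]1=[CH:5][C@@H:3]2CCCC[C@H:7]2[CH2:2][CH2:6]1`. As drawn, from left to right, this step is an intramolecular Diels-Alder reaction.

Let us read the left-hand side slowly. C1 carries the nitro group and is double-bonded to the terminal methylene carbon C6. C1 is also bonded to C5, and C5 is double-bonded to C3, so we have a row of four carbons, C6, C1, C5 and C3, holding two double bonds. C6 and C3 are the two ends of that row. From C3 a chain of four methylene groups runs to C7, and C7 is double-bonded to the terminal carbon C2.

Now the right-hand side. C3-C7 and C6-C2 are the new bonds. C5-C1 rises to a double bond, while C3-C5, C1-C6 and C7-C2 each drop to a single bond. C1 still carries the nitro group, and its double bond now runs to C5. The product as drawn holds two six-membered rings that share one bond.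

We fix our terms for the numbers: here the level is B3LYP-D3(BJ)/def2-SVP in the gas phase, energies are told in electronic energy and a barrier is measured from the minimum at the reactant end of the path, save where something else is named. Alongside that, by bond order is meant the Wiberg bond order in the IAO basis, by charge the IAO charge.

We put a finger on the two pairs of atoms that have to meet, C3 with C7 and C6 with C2. How far apart do they stand at the opening of the stretch in which the bonds change? 2% of the way along the stretch of the path in which the bonds change, the electronic energy at B3LYP-D3(BJ)/def2-SVP in the gas phase lies 5.7 kcal/mol above the minimum at the reactant end of the path; C3-C7 measures 2.79 Å (bond order 0.05), C6-C2 measures 2.70 Å (0.07).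

We keep C3-C7 and C6-C2 in view. Where does the transition state lie along that stretch? The transition state comes at 41% of the stretch of the path in which the bonds change. And how far have the bond changes come at that point? Judged by how far the bond changes have come at the transition state, 31% on average (under 40% early, over 60% late), the transition state is early; the per cent of the stretch says where it lies on the way, which is another measure.

How high does the saddle point stand? The saddle point carries a 12.4 kcal/mol barrier at B3LYP-D3(BJ)/def2-SVP in the gas phase, in electronic energy, above the minimum at the reactant end of the path. Beside it stands a 19.0 kcal/mol barrier at ωB97M-V/def2-TZVP//B3LYP-D3(BJ)/def2-SVP in the gas phase, in electronic energy, above the minimum at the reactant end of the path. The ring fusion at the saddle point is trans. The path has a single stage.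

We return to the same four atoms, C3, C7, C6 and C2. What separates C3 from C7, and C6 from C2, at the close of the stretch? 99% of the way along the stretch of the path in which the bonds change, the electronic energy at B3LYP-D3(BJ)/def2-SVP in the gas phase lies 33.3 kcal/mol below the minimum at the reactant end of the path; C3-C7 measures 1.73 Å (bond order 0.90), C6-C2 measures 1.57 Å (0.98). The path goes on beyond the point at 99% of that stretch: the energy there is still 15.7 kcal/mol above the minimum at the product end of the path. The calculation gives a reaction energy of -49.0 kcal/mol at B3LYP-D3(BJ)/def2-SVP in the gas phase, in electronic energy, between the minima at the two ends of the path.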